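Notes to self on this step: `c1ccc(cc1)-c1c[c:4](n(-c2ccncc2)n1)[O-:8].C([CH2:6][Br:1])=C>>C([CH2:6][O:8][c:4]1cc(-c2ccccc2)nn1-c1ccncc1)=C.[Br-:1]`.

The forecaster thought that O8 should attack C6 from the back while Br1 left in the same step. The drawing shows a substitution of halide by an aryloxide.

What the drawing shows: the substrate is a five-membered ring with two adjacent nitrogens. C4 carries O8, which has the formal negative charge. A pyridine ring sits on the ring nitrogen next to C4, and a phenyl group sits on the ring carbon next to the other nitrogen. The allyl bromide has C6 as its methylene carbon, between the vinyl group and Br1. O8-C6 forms and C6-Br1 breaks. In the product O8 is bonded to both C4 and C6, and bromide stands alone as an anion.

The forecaster reasoned that the charge on O8 was shared with the ring and its nitrogens. It reasoned that the pyridyl group pulled further density away. It judged the oxygen to be less reactive than a simple alkoxide, and it expected that to raise the barrier. On the other side the forecaster argued that the vinyl group should help at the transition state and that bromide should leave easily. It thought that some binding between the anion and the allyl bromide would be given up at the transition state. From these two sides the forecaster inferred a figure for the barrier.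

For the geometry, the forecaster expected the step to release energy, since a strong carbon-oxygen bond would replace a weak carbon-bromine bond. It reasoned that the transition state should therefore sit on the early side of central. From that the forecaster inferred a length for each of the two bonds, with O8-C6 stretched beyond its final length and C6-Br1 stretched beyond its length in the reactant.

Now the calculation. The neural network potential OrbMol v2 supplied both energies and geometries. Values are gas-phase electronic energy, counted from the complex of the two partners, where nothing else is named.

How high is the climb? The computation gives a barrier of 16.3 kcal/mol. The blind forecast of 11.0 kcal/mol for the barrier lay 5.3 kcal/mol too low. A single initial conformer stands behind the barrier.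

Next, the bonds at the saddle point. Bond orders (Wiberg) and charges were taken from GFN2-xTB. The two changing bonds show an O8-C6 bond order of 0.33 at the saddle and a C6-Br1 bond order of 0.41. For the link between O8 and the ring, the same structure has an O8-C4 bond order of 1.31. Between the partners, the substrate has given up charge at the saddle point, and the allyl bromide has taken up charge at the transition state.

Now the lengths. For the bond to bromine, the optimised structures give C6-Br1 at 1.98 Å at the reactant end of the path and C6-Br1 at 2.55 Å in the transition state. The forecast of 2.32 Å for C6-Br1 turned out 0.23 Å too short. The new bond shows O8-C6 of length 1.44 Å at the product end of the path and O8-C6 at 2.00 Å in the transition structure. The forecast of 2.02 Å for O8-C6 turned out 0.02 Å too long. The potential was trained to match ωB97M-V with def2-TZVPD.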